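`C[C:6]1=[C:1](C)[C@H:5](Oc2ccccc2)[C:7]1=O`

Look at the ring first, and read what sits on it. The ring has four atoms. C6 and C1 share the ring double bond, and each of them carries a methyl group. C5 carries a phenoxy group and one hydrogen. C7 is the carbonyl carbon, bonded to both C5 and C6. Here is the step: `C[C:6]1=[C:1](C)[C@H:5](Oc2ccccc2)[C:7]1=O>>C[C:6](/[C:1](C)=[CH:5]\Oc1ccccc1)=[C:7]=O`. The step drawn here, read from left to right, is an electrocyclic ring opening of a cyclobutenone to a vinylketene.

Which bonds must change? You can read that off the drawing. C7-C5 breaks, C1-C5 rises to a double bond, C6-C1 drops to a single bond, and C7-C6 rises to a double bond.

What should you expect from the structures alone? The forecaster reasoned that the phenoxy group on C5 would decide the height of the barrier. It reasoned that the oxygen lone pairs would mix with the breaking bond as this group rotated outward, and that this would ease the transition state, but it mistook the direction: the drawn product has the phenoxy group cis to C6, so the group rotates inward. The forecaster thought that the same group would push electron density into the closed ring and destabilise it slightly, which is probably mistaken, since on saturated C5 the group mainly withdraws density by induction. The forecaster concluded that both supposed effects would bring the barrier below what a bare cyclobutenone would need. The forecaster pictured the breaking bond and the torsions as partly developed at the transition state, so it judged that point to be central. The forecaster reasoned that the electrons would reorganise in lockstep with the one breaking bond, so it concluded that the path would be one smooth stage.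

Now for the energies. Unless something else is named, an energy here is an electronic energy at B3LYP-D3(BJ)/def2-SVP in the gas phase, and a barrier is counted from the minimum at the reactant end of the path. The bond orders are of Wiberg's kind, in the IAO basis.

The bond to watch on the path is C7-C5. 1% into the stretch of the path in which the bonds change, the electronic energy at B3LYP-D3(BJ)/def2-SVP in the gas phase stands at 15.6 kcal/mol above the minimum at the reactant end of the path; C7-C5 is 1.65 Å long (bond order 0.84).

How high does the path go at its top? The climb comes out as a 35.2 kcal/mol barrier in electronic energy above the minimum at the reactant end of the path at B3LYP-D3(BJ)/def2-SVP in the gas phase. Beside it stands a 38.6 kcal/mol barrier in electronic energy above the minimum at the reactant end of the path at ωB97M-V/def2-TZVP//B3LYP-D3(BJ)/def2-SVP in the gas phase. The blind forecast of 22.0 kcal/mol for the barrier in electronic energy above the minimum at the reactant end of the path at B3LYP-D3(BJ)/def2-SVP in the gas phase came out 13.2 kcal/mol too low.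

Where does the transition state lie? The transition state lies at 56% of the stretch of the path in which the bonds change. As for its position, the blind forecast that the transition state would be central does not hold: judged by how far the bond changes have come, the transition state is late.

And what shape does the path have? The forecast that the path would run in one stage holds: the path runs in one stage.

Now look once more at C7-C5, the bond you started with. 96% into the stretch of the path in which the bonds change, the electronic energy at B3LYP-D3(BJ)/def2-SVP in the gas phase stands at 25.0 kcal/mol above the minimum at the reactant end of the path; C7-C5 is 2.53 Å long (bond order 0.11). The point at 96% of that stretch is not the path's end: its energy stands 22.9 kcal/mol above the minimum at the product end of the path. The calculation gives a reaction energy of 2.1 kcal/mol in electronic energy between the minima at the two ends of the path at B3LYP-D3(BJ)/def2-SVP in the gas phase.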